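Bonds to make and break, by label, in `C[C@@H:9]1[CH2:6][C@H:4](C)[CH2:2]1>>C[CH:4]=[CH2:6].C[CH:9]=[CH2:2]`. The steps of one class all share one pattern of changing bonds between the same elements; in this step two carbon-carbon bonds break and two carbon-carbon single bonds become double bonds; the members are steps that start from one molecule, taken from two public data sets and computed anew. The class takes in which changing bonds share an atom and leaves out all else in a structure; in size the members go up to 10 non-hydrogen atoms.

Two bonds break, C4-C2 and C6-C9, and these two share no atom. No new pair of atoms gets joined: C4-C6 and C9-C2 are already ring bonds in the reactant, and each rises to a double bond. The reactant is a cyclobutane carrying two methyl groups, with its four ring carbons running C9, C6, C4, C2 and back to C9. All four ring carbons are reacting atoms, and all four ring bonds change in this step. C4 and C9 are not bonded to each other; each bears a methyl group and one hydrogen, and each is drawn as a stereocentre. C2 and C6 are the ring methylene carbons, each with two hydrogens and each bonded to both C4 and C9. At the saddle point the reacting atoms form a ring of four atoms. The products are two molecules of propene, identical as drawn, with the ring and both stereocentres gone. C4 and C9 are now alkene carbons bearing a methyl group and one hydrogen, while C6 and C2 are methylene ends.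

Both barriers are electronic energies in the gas phase, counted from the minimum at the reactant end of the path, on geometries from B3LYP-D3(BJ)/def2-SVP. At B3LYP-D3(BJ)/def2-SVP this step's barrier is 95.2 kcal/mol, at ωB97M-V/def2-TZVP 97.7 kcal/mol: a move by +2.5 kcal/mol. Eight of ten of the 67 steps of its class computed alike show a move between +2.3 kcal/mol and +6.7 kcal/mol, with a median of +4.6 kcal/mol: this step lies inside that span. The barrier at ωB97M-V/def2-TZVP of a next step computed alike is estimated by its barrier at B3LYP-D3(BJ)/def2-SVP with the class's median added, give or take 2.3 kcal/mol: eight of ten or more of the counted steps lay inside. With nothing added this step's barriers at B3LYP-D3(BJ)/def2-SVP and at ωB97M-V/def2-TZVP lie 2.5 kcal/mol apart; once the median is added the distance is 2.1 kcal/mol (the sum: 99.8 kcal/mol): within the allowance. This step is one of the 67 steps counted.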